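As drawn, the step `O=C(c1ccc([C:5]2=[CH:10][C:4](=[O:7])[C:1](=[O:2])[O:6]2)cc1)C(F)(F)F>>O=C(c1ccc([C:5]([CH:10]=[C:4]=[O:7])=[O:6])cc1)C(F)(F)F.[C-:1]#[O+:2]` carries a benzene ring on C5, and that ring bears a trifluoroacetyl group at the position opposite C5. The step drawn here, read from left to right, is a loss of carbon monoxide from a furan-2,3-dione to an alpha-oxoketene. In the reactant `[O:7]=[C:4]1[CH:10]=[C:5](c2ccc(C(=O)C(F)(F)F)cc2)[O:6][C:1]1=[O:2]` the five-membered ring runs through C1, C4, C10, C5 and O6, with O6 as its one ring oxygen. C1 carries the exocyclic oxygen O2 and is bonded to O6 and to C4, which makes C1 the carbonyl carbon of a cyclic ester. C4 carries the exocyclic oxygen O7 as a ketone, which places two carbonyl groups on adjacent ring atoms. C10 bears the one hydrogen of the ring and is doubly bonded to C5. C5 has three bonded partners: O6, C10 and the benzene ring. The trifluoroacetyl group stands outside the list of changing bonds, and so does the bond from C5 to the benzene ring. Two bonds break, both at C1: O6-C1 and C1-C4. That takes C1 and O2 out of the ring as a separate molecule, carbon monoxide `[C-:1]#[O+:2]`, in which C1-O2 is drawn as a triple bond, with a negative formal charge on C1 and a positive one on O2. The other product is `[O:7]=[C:4]=[CH:10][C:5](=[O:6])c1ccc(C(=O)C(F)(F)F)cc1`, an open chain. O6-C5 rises to a double bond, and O6 is now a ketone oxygen on C5, which still bears the benzene ring. C10-C5 drops to a single bond. C4-C10 rises to a double bond, and C4 now bears O7 and C10 as the ketene unit, with the hydrogen still on C10. Barriers from the reactant at its lowest located minimum, in electronic energy, in the gas phase, on geometries optimised at B3LYP-D3(BJ)/def2-SVP. This step's barrier is 27.8 kcal/mol at B3LYP-D3(BJ)/def2-SVP and 27.4 kcal/mol at ωB97M-V/def2-TZVP: it moves by -0.4 kcal/mol. Over 219 steps of the class, computed alike, that change has a median of -0.5 kcal/mol; its middle eight tenths run from -2.4 kcal/mol to +0.3 kcal/mol: this step lies inside that span. The class's median move, -0.5 kcal/mol, is small: what counts on a next step of this class computed alike is the allowance: the barrier at B3LYP-D3(BJ)/def2-SVP with the median added came within 1.9 kcal/mol of the barrier at ωB97M-V/def2-TZVP in eight of ten or more of these steps. For this step the sum is 27.3 kcal/mol and the barrier at ωB97M-V/def2-TZVP 27.4 kcal/mol: 0.1 kcal/mol apart, within the allowance.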